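`C[N:3](C)[CH2:4]/[N:7]=[CH:1]\N`

What does this step do to its bonds, and what do I allow for its barrier on a next step of the same kind?

Look at the drawing: a dimethylamino group sits on C4 and an amino group on C1, with N7 between the two carbons: `C[N:3](C)[CH2:4]/[N:7]=[CH:1]\N>>C[N:3](C)[CH:1](N)[N:7]=[CH2:4]`. In this step, as in every member of its class, a carbon-nitrogen bond forms, a carbon-nitrogen bond breaks, a carbon-nitrogen single bond becomes a double bond and a carbon-nitrogen double bond becomes a single bond; the members are steps that start from one molecule, all from a public data set and recomputed here. The sorting looks at the changing bonds and at which of them share an atom, at nothing beyond in the molecule; the members hold up to 10 non-hydrogen atoms.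

Now take the reactant atom by atom. It is one open-chain molecule. N3 carries two methyl groups and is joined to C4, a methylene carbon. C4 is joined to N7 by a single bond, and N7 is joined to C1 by a double bond. C1 carries one hydrogen and the amino group. As drawn, three bonds separate N3 from C1.

In the step, N3-C1 forms and C4-N3 breaks. C1-N7 drops to a single bond, and C4-N7 rises to a double bond. At the saddle point, N3, C4, N7 and C1 make up a ring of four atoms. The product is also an open chain. New in it are C1 with four single bonds, to N3, the amino group, N7 and one hydrogen, and the methylene end C4, doubly bonded to N7.

Gas phase, electronic energies, barriers from the minimum at the reactant end of the path; the geometries come from B3LYP-D3(BJ)/def2-SVP. From B3LYP-D3(BJ)/def2-SVP to ωB97M-V/def2-TZVP this step's barrier goes from 66.4 kcal/mol to 65.1 kcal/mol: by -1.3 kcal/mol. Its class, 116 steps computed alike, has a median of -1.3 kcal/mol for that change, with eight of ten from -3.4 kcal/mol to +0.4 kcal/mol: this step lies inside that span. Here the allowance outweighs the class's median move, -1.3 kcal/mol; for a next step of this class computed alike, add the class's median to its barrier at B3LYP-D3(BJ)/def2-SVP and allow 2.1 kcal/mol either way for the barrier at ωB97M-V/def2-TZVP: eight of ten or more of the counted steps lay inside. Taken as it is, this step's barrier at B3LYP-D3(BJ)/def2-SVP misses the one at ωB97M-V/def2-TZVP by 1.3 kcal/mol; adding the median gives 65.1 kcal/mol and leaves 0.0 kcal/mol: within the allowance. This step is one of the 116 steps counted.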